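The forecaster looked at `CO[C:6]1=[C:8](OC)[C@H:4](OC)[C:9]1=O>>CO[C:6](/[C:8](OC)=[CH:4]\OC)=[C:9]=O` and thought of a four-membered ring that would open at a single bond. I read the same drawing and commit to the atoms. The ring holds C6, C8, C4 and C9. C9 is the carbonyl carbon. C4 is saturated and carries a hydrogen and a methoxy group. C6 and C8 each carry a methoxy group, and they share the ring double bond.

As drawn, from left to right, this step is an electrocyclic ring opening of a cyclobutenone to a vinylketene.

I fix the bonds next. C9-C4 breaks. C6-C8 drops to a single bond. C8-C4 rises to a double bond. C9-C6 rises to a double bond, and C9 ends up as the central carbon of the ketene.

That settles what changes. How hard should it be? The forecaster reasoned that the methoxy group on C4 would feed electron density into the opening system as the bond stretched. It expected this help to stabilise the transition state. It guessed that the barrier would lie somewhat beneath that of the bare cyclobutenone. Now the breaking bond. The forecaster judged that it should be stretched clearly past a single bond and still stop short of separation. Then the position of the saddle. The forecaster reasoned that the two ends of the step should lie close in energy. It concluded that the transition state should resemble neither end and sit central on the path.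

Those are the commitments. Now I turn to the calculation, and I fix the convention. The level is ωB97M-V/def2-TZVP//B3LYP-D3(BJ)/def2-SVP in the gas phase and the energies are given in free energy (harmonic, 1 atm), unless something else is named; a barrier is counted from the minimum at the reactant end of the path.

How high is the climb? The calculation gives a 38.5 kcal/mol barrier in free energy (harmonic, 1 atm) above the minimum at the reactant end of the path at ωB97M-V/def2-TZVP//B3LYP-D3(BJ)/def2-SVP in the gas phase. The blind forecast of 25.0 kcal/mol for the barrier in free energy (harmonic, 1 atm) above the minimum at the reactant end of the path at ωB97M-V/def2-TZVP//B3LYP-D3(BJ)/def2-SVP in the gas phase lies 13.5 kcal/mol under the calculated value.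

I take the two ends of the path next. The step as drawn carries a reaction energy of 21.2 kcal/mol in free energy (harmonic, 1 atm) between the minima at the two ends of the path at ωB97M-V/def2-TZVP//B3LYP-D3(BJ)/def2-SVP in the gas phase. At this level the two ends lie further apart in energy than the forecaster guessed, with the vinylketene the higher.

Is there one saddle to speak of? The optimised structure has a single imaginary frequency of 397i cm-1. The path has a single stage.

Now the breaking bond itself. The ring starts with C9-C4 measuring 1.58 Å at the reactant end of the path and opens to C9-C4 measuring 2.27 Å at the transition state. The forecast of 2.10 Å for C9-C4 is 0.17 Å shorter than the calculated value.

A length gives me only one bond, so I want the electrons too. The bond orders are of Wiberg's kind, in the IAO basis and the charges are IAO charges, at B3LYP-D3(BJ)/def2-SVP.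

I check the two carbons of the breaking bond. The calculation places 0.04 e on C4 at the reactant end of the path and -0.02 e on C4 at the transition state. Beside these stand 0.30 e on C9 at the reactant end of the path and 0.30 e on C9 at the transition state.

How far has each bond come? The breaking bond stands at a bond order of 0.32 for C9-C4, and C9-C4 has covered 66% of the way to its product bond order. The other three bonds have a bond order of 1.35 for C9-C6, a bond order of 1.27 for C8-C4 and a bond order of 1.22 for C6-C8. The blind forecast that the transition state would be central does not hold: the saddle point is late.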